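I start where the forecaster started. It could see the structures, the bonds that change, the level, the medium and the question asked. It could see no number of the calculation. I look at the same drawing: `NC(=O)[C@@H:4]([CH3:8])[O:3][CH:7]=[O:1]>>NC(=O)[CH:4]=[CH2:8].[O:3]=[CH:7][OH:1]`. The step drawn here, read from left to right, is an ester pyrolysis (syn elimination of an acid from a carboxylic or carbonic ester).

I read the atoms off. C4 carries the amide group, the methyl carbon C8 and the ester oxygen O3. O3 is joined to the formyl carbon C7, and C7 bears the carbonyl oxygen O1. H8 is one of the hydrogens on C8. H8-O1 forms. H8-C8 breaks, and C4-O3 breaks. C8-C4 rises to a double bond. O3-C7 rises to a double bond. C7-O1 drops to a single bond. At the transition state the reacting atoms form a ring of six atoms. The path is the one with the amide carbonyl group s-cis to the forming C8-C4 double bond at the transition state.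

Now the forecast. The forecaster reasoned that two strong bonds would be substantially broken while the new bonds would be only partly formed. The amide group should conjugate with the forming double bond and should help. The carbonyl on C4 should oppose the positive charge expected on that carbon. The forecaster judged that the methyl group would give no acidifying help. It concluded that the barrier would come out a little below that of a plain formate. The forecaster pictured C4-O3 stretched a long way. The forecaster pictured H8 roughly midway between C8 and O1. It concluded that bond breaking would be advanced and formation incomplete, and that the transition state would be central.

I turn to the calculation, and I fix the convention at once: unless something else is named, an energy here is a free energy (low modes after Grimme, 1 atm) at ωB97M-V/def2-TZVP on geometries from B3LYP-D3(BJ)/def2-SVP in the gas phase, and a barrier is counted from the minimum at the reactant end of the path.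

Does the medium move the climb? Going from the gas phase to the SMD (solvation model based on density) continuum model of acetonitrile at B3LYP-D3(BJ)/def2-SVP, in electronic energy, moves the barrier, counted from the reactant at its lowest located minimum, by 0.1 kcal/mol, which counts as about the same. Going from the gas phase to the SMD (solvation model based on density) continuum model of toluene at B3LYP-D3(BJ)/def2-SVP, in electronic energy, moves the barrier, counted from the reactant at its lowest located minimum, by 0.1 kcal/mol, which counts as about the same.

How high is the climb in the gas phase, level by level? The barrier in free energy (low modes after Grimme, 1 atm) above the minimum at the reactant end of the path in the gas phase, always with the saddle point and the minima on both sides as optimised at B3LYP-D3(BJ)/def2-SVP, comes to 40.7 kcal/mol at B3LYP-D3(BJ)/def2-SVP, 42.4 kcal/mol at B3LYP/6-31G(d), 43.2 kcal/mol at PBE0-D3(BJ)/def2-SVP, 44.4 kcal/mol at ωB97X-D/6-311+G(d,p) and 45.9 kcal/mol at ωB97M-V/def2-TZVP. The blind forecast of 41.0 kcal/mol for the barrier in free energy (low modes after Grimme, 1 atm) above the minimum at the reactant end of the path at ωB97M-V/def2-TZVP//B3LYP-D3(BJ)/def2-SVP in the gas phase came out 4.9 kcal/mol too low. For the whole step the calculation has a 6.5 kcal/mol reaction energy in free energy (low modes after Grimme, 1 atm) between the minima at the two ends of the path at ωB97M-V/def2-TZVP//B3LYP-D3(BJ)/def2-SVP in the gas phase.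

Now the geometry. I begin with the breaking bond to carbon C4. The calculation starts from C4-O3 measuring 1.45 Å at the reactant end of the path. Next stands C4-O3 measuring 2.11 Å at the transition state. The forecast of 2.02 Å for C4-O3 came out 0.09 Å too short, which counts as a hit.

The forming bond is my next question. The product has H8-O1 measuring 0.98 Å at the product end of the path. The optimised saddle point has H8-O1 measuring 1.36 Å at the transition state. The forecast of 1.30 Å for H8-O1 came out 0.06 Å too short, which counts as a hit.

I still want the bond that H8 leaves. In the calculation there stand H8-C8 measuring 1.10 Å at the reactant end of the path and then H8-C8 measuring 1.29 Å at the transition state.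

Lengths are done, and I move to the electrons. By bond order is meant the Wiberg bond order in the IAO basis, by charge the IAO charge, at B3LYP-D3(BJ)/def2-SVP. The drawn bonds show H8-O1 with a bond order of 0.32 at the transition state, H8-C8 with a bond order of 0.50 and C4-O3 with a bond order of 0.30. Around the ring stand C8-C4 with a bond order of 1.38, O3-C7 with a bond order of 1.46 and C7-O1 with a bond order of 1.48.

I compare two atoms across the path. The hydrogen in transit is H8 with a charge of 0.16 e at the reactant end of the path, and then H8 with a charge of 0.27 e at the transition state. The ester oxygen is O3 with a charge of -0.35 e at the reactant end of the path, and then O3 with a charge of -0.50 e at the transition state.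

One question remains: what does the transition state look like? The path runs in one stage. H8-O1 stands at 41% of its change in bond order at the transition state, H8-C8 stands at 48% of its change in bond order and C4-O3 stands at 67% of its change in bond order. At the transition state, H8-O1 is less advanced than C4-O3. On average the three forming and breaking bonds stand at 52% of their change in bond order at the transition state. The blind forecast that the transition state would be central holds: the saddle point is central.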